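Look first at what the drawing gives you. In `C1CC1[N+:5](=[CH2:2])[O-:3]` a cyclopropyl ring sits on N5, and N5 also holds the methylene carbon C2 by a double bond and O3 by a single bond, with a formal plus charge on N5 and a formal minus charge on O3. In `C/[CH:4]=[N:7]/C` the double bond runs between C4 and N7; C4 bears a methyl group and a hydrogen, and N7 bears a methyl group.

Which atoms can meet? C2 and O3 are the ends of the dipole, C4 and N7 are the ends of the double bond, and either pairing closes a five-membered ring. One way round is `C1CC1[N+:5](=[CH2:2])[O-:3].C/[CH:4]=[N:7]/C>>C[C@@H:4]1[CH2:2][N:5](C2CC2)[O:3][N:7]1C`: C2-C4 and O3-N7 form, and path 1 and path 2 make up this first pair, path 1 endo and path 2 exo. For path 2 and for path 1 alike: this way round is one of two ways in which these two partners could add; calculation alone does not settle which way such partners take in an experiment. The other way round is `C1CC1[N+:5](=[CH2:2])[O-:3].C/[CH:4]=[N:7]/C>>C[C@@H:4]1[O:3][N:5](C2CC2)[CH2:2][N:7]1C`: C2-N7 and O3-C4 form, and path 3 and path 4 make up the second pair, path 3 endo and path 4 exo. Path 1 ends in `C[C@@H:4]1[CH2:2][N:5](C2CC2)[O:3][N:7]1C`, path 2 in `C[C@H:4]1[CH2:2][N:5](C2CC2)[O:3][N:7]1C`, path 3 in `C[C@H:4]1[O:3][N:5](C2CC2)[CH2:2][N:7]1C` and path 4 in `C[C@@H:4]1[O:3][N:5](C2CC2)[CH2:2][N:7]1C`; within a pair, the products are drawn as mirror images, but the hand shown is arbitrary, since each path gives both enantiomers. Whichever way round, C2-N5 drops to a single bond and C4-N7 drops to a single bond.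

What is open? How far have the new bonds come at each transition state? How high is each barrier? And what separates paths that share their bonds?

To read the transition states you need one convention: by bond order is meant the Wiberg bond order in the IAO basis, at B3LYP-D3(BJ)/def2-SVP. Begin with the endo path of the first pair. The calculation finds C2-C4 at 1.88 Å and O3-N7 at 2.21 Å at the transition state of path 1, and the two forming bonds have made 47% of their change in bond order on average. Its exo companion shows C2-C4 at 1.89 Å and O3-N7 at 2.20 Å at the transition state of path 2, and the two forming bonds have made 47% of their change in bond order on average. Now turn to the second pair. The endo path there has C2-N7 at 2.04 Å and O3-C4 at 1.97 Å at the transition state of path 3, and the two forming bonds have made 44% of their change in bond order on average. The exo path has C2-N7 at 1.92 Å and O3-C4 at 2.18 Å at the transition state of path 4, and the two forming bonds have made 39% of their change in bond order on average.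

How high are the four barriers, then? Energies enter here, and the level is ωB97M-V/def2-TZVP//B3LYP-D3(BJ)/def2-SVP in the gas phase and the energies are given in electronic energy, unless something else is named; a barrier is counted from the separated molecules. Across the four saddle points, in rising order of the barrier in electronic energy above the separated molecules at ωB97M-V/def2-TZVP//B3LYP-D3(BJ)/def2-SVP in the gas phase: path 4, 11.1 kcal/mol; path 3, 18.2 kcal/mol; path 1, 23.4 kcal/mol; path 2, 30.3 kcal/mol. Between the two paths of the second pair, path 4 is favoured over path 3, of the paths computed. Put that in numbers: the barrier in electronic energy above the separated molecules at ωB97M-V/def2-TZVP//B3LYP-D3(BJ)/def2-SVP in the gas phase of path 3 lies 7.1 kcal/mol above that of path 4. Against the endo path of the first pair, the barrier in electronic energy above the separated molecules at ωB97M-V/def2-TZVP//B3LYP-D3(BJ)/def2-SVP in the gas phase of path 1 lies 12.3 kcal/mol above that of path 4. The four paths span a range of 19.2 kcal/mol between the lowest and the highest value of the barrier in electronic energy above the separated molecules at ωB97M-V/def2-TZVP//B3LYP-D3(BJ)/def2-SVP in the gas phase in the series.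

What sets the transition states apart? Ask how even the two new bonds are at each one. Across the four, in rising order of the synchronicity at the transition state: path 1, 0.75, and path 2, 0.75, about the same; path 4, 0.82; path 3, 0.98. Bond by bond, at the transition state of path 1, O3-N7 is less advanced than C2-C4, and at the transition state of path 2, C2-C4 is further along than O3-N7. Turning to the second pair, at the transition state of path 3, O3-C4 and C2-N7 are about equally far along. And where does each transition state lie along its path? The transition state of path 1 is central, the transition state of path 2 is central and the transition state of path 3 is central. For the exo path of the second pair, the transition state of path 4 is early.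

Last of all, set the products against the starting molecules: in rising order of the reaction energy in electronic energy between the separate, relaxed molecules of the two sides at ωB97M-V/def2-TZVP//B3LYP-D3(BJ)/def2-SVP in the gas phase: path 3, -24.7 kcal/mol, and path 4, -24.7 kcal/mol, about the same; path 1, -0.5 kcal/mol, and path 2, -0.5 kcal/mol, about the same. Does the reaction energy go along with the barrier here? Among the four paths, in every pair that differs in both, the lower barrier in electronic energy above the separated molecules at ωB97M-V/def2-TZVP//B3LYP-D3(BJ)/def2-SVP in the gas phase goes with the lower reaction energy between the separate, relaxed molecules of the two sides; in two further pairs the barrier differs though the reaction energy does not.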